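Let's put the step on the board: `COC(=O)[c:2]1c(=O)o[cH:7][cH:9][cH:6]1.c1coc([CH:5]=[CH2:1])n1>>COC(=O)[C@@:2]12C(=O)O[C@@H:7]([CH:9]=[CH:6]1)[C@H:5](c1ncco1)[CH2:1]2`.

Two bonds have to be made, C2-C1 and C7-C5, and the drawing shows none breaking. In the six-membered ring of `COC(=O)[c:2]1[cH:6][cH:9][cH:7]oc1=O`, C2 carries the ester group and C7 is bonded to the ring oxygen. In `[CH2:1]=[CH:5]c1ncco1`, C1 is the methylene end of the vinyl group and C5 carries the five-membered ring. Reading across the arrow, C1-C5 drops to a single bond, C2-C6 and C9-C7 each drop to a single bond, and C6-C9 rises to a double bond. The step drawn here, read from left to right, is a Diels-Alder reaction of a 2-pyrone with an alkene.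

The saddle point and the minima on both sides are optimised at B3LYP-D3(BJ)/def2-SVP in the gas phase, and each other level we bring in is a single point on those geometries. What does a change of level do to the barrier of this one saddle point? And how far does the reaction energy differ from level to level?

Barriers are counted from the separated molecules; unless something else is named they are given in electronic energy, in the gas phase, at B3LYP-D3(BJ)/def2-SVP.

We start with the dispersion term. At B3LYP-D3(BJ)/def2-SVP, in electronic energy, the D3(BJ) dispersion term lowers the barrier, counted from the separated molecules, by 11.5 kcal/mol. Now we change the basis set alone: going from B3LYP-D3(BJ)/def2-SVP to B3LYP-D3(BJ)/6-31G(d)//B3LYP-D3(BJ)/def2-SVP, in electronic energy in the gas phase, moves the barrier, counted from the separated molecules, by 0.5 kcal/mol, which counts as about the same. Next we change the method: going from B3LYP-D3(BJ)/def2-SVP to ωB97X-D/def2-SVP//B3LYP-D3(BJ)/def2-SVP, in electronic energy in the gas phase, raises the barrier, counted from the separated molecules, by 2.5 kcal/mol. We keep that method and change the basis set: going from B3LYP-D3(BJ)/def2-SVP to ωB97X-D/def2-TZVP//B3LYP-D3(BJ)/def2-SVP, in electronic energy in the gas phase, raises the barrier, counted from the separated molecules, by 7.3 kcal/mol. We then keep that basis set and take one more method: going from B3LYP-D3(BJ)/def2-SVP to ωB97M-V/def2-TZVP//B3LYP-D3(BJ)/def2-SVP, in electronic energy in the gas phase, raises the barrier, counted from the separated molecules, by 3.9 kcal/mol.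

Now the barriers themselves, in the same order. Our reference calculation gives a barrier of 14.3 kcal/mol in electronic energy above the separated molecules at B3LYP-D3(BJ)/def2-SVP in the gas phase. With the dispersion term taken away, we have a barrier of 25.8 kcal/mol in electronic energy above the separated molecules at B3LYP/def2-SVP//B3LYP-D3(BJ)/def2-SVP in the gas phase. With the basis set changed, we read a barrier of 14.8 kcal/mol in electronic energy above the separated molecules at B3LYP-D3(BJ)/6-31G(d)//B3LYP-D3(BJ)/def2-SVP in the gas phase. The next level has a barrier of 16.8 kcal/mol in electronic energy above the separated molecules at ωB97X-D/def2-SVP//B3LYP-D3(BJ)/def2-SVP in the gas phase. Its partner on the other basis set has a barrier of 21.6 kcal/mol in electronic energy above the separated molecules at ωB97X-D/def2-TZVP//B3LYP-D3(BJ)/def2-SVP in the gas phase. The list closes with a barrier of 18.1 kcal/mol in electronic energy above the separated molecules at ωB97M-V/def2-TZVP//B3LYP-D3(BJ)/def2-SVP in the gas phase.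

What about the two ends of the path? We take the levels once again in that order. The reference has a reaction energy of -23.3 kcal/mol in electronic energy between the separate, relaxed molecules of the two sides at B3LYP-D3(BJ)/def2-SVP in the gas phase. With the dispersion term taken away, we have a reaction energy of -13.3 kcal/mol in electronic energy between the separate, relaxed molecules of the two sides at B3LYP/def2-SVP//B3LYP-D3(BJ)/def2-SVP in the gas phase. With the basis set changed, we read a reaction energy of -22.4 kcal/mol in electronic energy between the separate, relaxed molecules of the two sides at B3LYP-D3(BJ)/6-31G(d)//B3LYP-D3(BJ)/def2-SVP in the gas phase. The next level has a reaction energy of -32.4 kcal/mol in electronic energy between the separate, relaxed molecules of the two sides at ωB97X-D/def2-SVP//B3LYP-D3(BJ)/def2-SVP in the gas phase. Its partner on the other basis set has a reaction energy of -25.5 kcal/mol in electronic energy between the separate, relaxed molecules of the two sides at ωB97X-D/def2-TZVP//B3LYP-D3(BJ)/def2-SVP in the gas phase. The list closes with a reaction energy of -30.0 kcal/mol in electronic energy between the separate, relaxed molecules of the two sides at ωB97M-V/def2-TZVP//B3LYP-D3(BJ)/def2-SVP in the gas phase.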